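On seeing `c1(F)ccc(cc1)C(=O)N/N=C/c1cn(Cc2cc(cn[c:9]2[Cl:4])-c2ccc(cc2)F)nn1.c1cc[n-:2]n1>>O=C(c1ccc(F)cc1)N/N=C/c1cn(Cc2cc(-c3ccc(F)cc3)cn[c:9]2-[n:2]2cccn2)nn1.[Cl-:4]`, the forecaster thought that the ring would be only modestly activated. In kind, the step is an attack by an anion at a halogen-bearing aromatic carbon.

What must change? The substrate carries a six-membered ring with one nitrogen and a chlorine. In the reactants C9 bears Cl4, and N2 of the pyrazolide carries the negative charge. Two bonds are involved: C9-N2 forms and C9-Cl4 breaks.

How high should the barrier be? The forecaster reasoned that the ring nitrogen next to C9 would take up negative charge well. It judged that chloride would be a good leaving group. It thought that the pyrazolide would be a delocalised and fairly weak nucleophile. The forecaster argued that the two partners would have to give up part of their binding to each other, and that this would raise the barrier. A cost should also come from disturbing the ring. From these opposing items the forecaster inferred a single figure for the barrier.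

What should the transition state look like? With one ring nitrogen and a good leaving group, the forecaster expected no addition intermediate. It pictured a single displacement with an adduct-like transition state. The forecaster expected C9-Cl4 to be clearly stretched from its normal length as C9 pyramidalised. It also expected the forming C9-N2 bond to be well advanced, yet longer than in the product.

Now the energies. Barriers start from the two partners' complex, in gas-phase free energy (298 K and 1 atm, Grimme's treatment of low modes). Behind both geometries and energies stands OrbMol v2, a neural network potential. For this step the calculation returns a barrier that comes to 14.6 kcal/mol. The blind guess of 19.0 kcal/mol for the barrier lies 4.4 kcal/mol over the calculated value. Only one starting arrangement and conformer of the partners was followed.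

And the balance of the whole step? The computed step comes with a reaction energy of -31.2 kcal/mol between the path's two minima, where the products lie together as one complex.

What of the new bond? Wiberg bond orders and charges stem from GFN2-xTB. The computed structure shows a C9-N2 bond order of 0.37 at the saddle. Beside it stand C9-N2 measuring 1.42 Å at the path's product end and C9-N2 measuring 2.02 Å at the transition state. The guess of 1.85 Å for C9-N2 is 0.17 Å shorter than the calculated value.

What of the bond to chlorine? The same structure has a C9-Cl4 bond order of 0.90. Next to it stand C9-Cl4 measuring 1.75 Å at the path's start and C9-Cl4 measuring 1.79 Å at the saddle point. The guess of 2.08 Å for C9-Cl4 is 0.29 Å longer than the calculated value. The potential was built to copy ωB97M-V with def2-TZVPD. The energy of the saddle point was lowered by three tenths of a kcal/mol, a shift fitted to DFT on similar steps.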